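The bonds at stake can be read from the labelled reaction `CO[CH:9](OC)[C:5](=O)[N:6]=[N+:8]=[N-:4]>>CO[CH:9](OC)[N:6]=[C:5]=O.[N:8]#[N:4]`: C9-N6 forms, while C9-C5 and N6-N8 break. C9, which carries two methoxy groups and a hydrogen, changes its partner from C5 to N6. C5-N6 rises to a double bond, and N8-N4 becomes the triple bond of `N#N`. The step drawn here, read from left to right, is a Curtius rearrangement. How high is its barrier? One saddle point can be quoted as several numbers. What does each kind of energy make of it, and what does each level of theory make of it?

Energies are given in electronic energy at ωB97M-V/def2-TZVP//B3LYP-D3(BJ)/def2-SVP in the gas phase, unless something else is named, and a barrier is counted from the reactant at its lowest located minimum. For the step as drawn, the calculation finds a barrier in electronic energy above the reactant at its lowest located minimum at ωB97M-V/def2-TZVP//B3LYP-D3(BJ)/def2-SVP in the gas phase that comes to 29.9 kcal/mol.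

Zero-point energy is the first term to join the bare electronic energy. With it the climb comes out as a barrier in electronic energy with zero-point energy above the reactant at its lowest located minimum at ωB97M-V/def2-TZVP//B3LYP-D3(BJ)/def2-SVP in the gas phase that comes to 27.2 kcal/mol. Next on the ladder, the step has a barrier in enthalpy above the reactant at its lowest located minimum at ωB97M-V/def2-TZVP//B3LYP-D3(BJ)/def2-SVP in the gas phase that comes to 27.6 kcal/mol. The enthalpy of activation is the enthalpy difference between the transition state and the reactant, with the vibrational and thermal terms included. Free energy is the next rung, in its harmonic form to start with. Here the step shows a barrier in free energy (harmonic, 1 atm) above the reactant at its lowest located minimum at ωB97M-V/def2-TZVP//B3LYP-D3(BJ)/def2-SVP in the gas phase that comes to 26.8 kcal/mol. Two further choices belong to the free energy: how the low modes are treated, and which standard state applies. Treating the low modes separately leads to a barrier in free energy (low modes after Grimme, 1 atm) above the reactant at its lowest located minimum at ωB97M-V/def2-TZVP//B3LYP-D3(BJ)/def2-SVP in the gas phase that comes to 26.8 kcal/mol. Taking the other standard state leads to a barrier in free energy (harmonic, 1 M) above the reactant at its lowest located minimum at ωB97M-V/def2-TZVP//B3LYP-D3(BJ)/def2-SVP in the gas phase that comes to 26.8 kcal/mol. Making both choices at once gives a barrier in free energy (low modes after Grimme, 1 M) above the reactant at its lowest located minimum at ωB97M-V/def2-TZVP//B3LYP-D3(BJ)/def2-SVP in the gas phase that comes to 26.8 kcal/mol.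

The same ladder can also be read as shifts at the level on which the geometries were optimised. Going from electronic energy to electronic energy with zero-point energy at B3LYP-D3(BJ)/def2-SVP in the gas phase lowers the barrier, counted from the reactant at its lowest located minimum, by 2.7 kcal/mol, and going from electronic energy to enthalpy at B3LYP-D3(BJ)/def2-SVP in the gas phase lowers the barrier, counted from the reactant at its lowest located minimum, by 2.3 kcal/mol. Going from electronic energy to free energy (harmonic, 1 atm) at B3LYP-D3(BJ)/def2-SVP in the gas phase lowers the barrier, counted from the reactant at its lowest located minimum, by 3.1 kcal/mol.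

Now the geometries stay as they are, and only the method behind the energy is exchanged. The barrier in electronic energy above the reactant at its lowest located minimum in the gas phase, always with the saddle point and the minima on both sides as optimised at B3LYP-D3(BJ)/def2-SVP, comes to 33.9 kcal/mol at B3LYP-D3(BJ)/def2-SVP, 29.5 kcal/mol at B3LYP/6-31G(d), 32.7 kcal/mol at M06-2X/def2-TZVP, 34.1 kcal/mol at PBE0-D3(BJ)/def2-TZVP and 29.9 kcal/mol at ωB97M-V/def2-TZVP. Each of these values can be set against the one from the level of the geometries. Going from B3LYP-D3(BJ)/def2-SVP to B3LYP/6-31G(d)//B3LYP-D3(BJ)/def2-SVP, in electronic energy in the gas phase, lowers the barrier, counted from the reactant at its lowest located minimum, by 4.4 kcal/mol. Going from B3LYP-D3(BJ)/def2-SVP to M06-2X/def2-TZVP//B3LYP-D3(BJ)/def2-SVP, in electronic energy in the gas phase, lowers the barrier, counted from the reactant at its lowest located minimum, by 1.1 kcal/mol. Going from B3LYP-D3(BJ)/def2-SVP to PBE0-D3(BJ)/def2-TZVP//B3LYP-D3(BJ)/def2-SVP, in electronic energy in the gas phase, moves the barrier, counted from the reactant at its lowest located minimum, by 0.3 kcal/mol, which counts as about the same.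

Where does the step lead, on its way from `COC(OC)C(=O)N=[N+]=[N-]` to `COC(N=C=O)OC` and `N#N`? The calculation finds a reaction energy in electronic energy between the minima at the two ends of the path at ωB97M-V/def2-TZVP//B3LYP-D3(BJ)/def2-SVP in the gas phase that comes to -62.2 kcal/mol. The same path also carries a reaction energy in electronic energy between the minima at the two ends of the path at B3LYP-D3(BJ)/def2-SVP in the gas phase that comes to -53.2 kcal/mol.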